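`CC(=O)[CH:5]=[N+:7]=[N-:6].CCO[C:3]1=[CH:1]CCC1`

Two bonds have to form: C5-C3 and N6-C1. No bond has to break outright. The reaction as drawn is `CC(=O)[CH:5]=[N+:7]=[N-:6].CCO[C:3]1=[CH:1]CCC1>>CCO[C@@:3]12CCC[C@@H:1]1[N:6]=[N:7][C@@H:5]2C(C)=O`. I read the left side. C5 carries one hydrogen and the acetyl group, and it is double-bonded to N7. N7 carries the formal plus charge. N6 carries the formal minus charge. I read the right side. C3 carries the ethoxy group and is double-bonded to C1, inside a ring of five carbons. C1 carries one hydrogen.

Now I pair the atoms. The partner of C5 is C3, the carbon with the ethoxy oxygen. The partner of N6 is C1, the ring carbon with the hydrogen. N7 gets no new partner. It stays between C5 and N6. The product has a new ring of five atoms: C3, C1, N6, N7 and C5. That ring shares C3-C1 with the old ring. C3-C1 drops to a single bond. C5-N7 drops to a single bond. N7-N6 is drawn double on both sides. The formal charges on N7 and N6 are gone from the drawn product. C3 now has four neighbours: the ethoxy oxygen, C1, C5 and a ring methylene. C5 keeps its hydrogen and its acetyl group.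

The step drawn here, read from left to right, is a 1,3-dipolar cycloaddition of a diazo compound to an alkene.

That settles the drawing. Now I need numbers. Here the level is B3LYP-D3(BJ)/def2-SVP in the gas phase, energies are told in electronic energy and a barrier is measured from the complex of the two partners, save where something else is named. Bond orders are Wiberg bond orders in the IAO basis and charges are IAO charges.

I look at the gaps C5-C3 and N6-C1. Once 26% of the stretch of the path in which the bonds change lies behind, the electronic energy at B3LYP-D3(BJ)/def2-SVP in the gas phase has come to 25.1 kcal/mol above the complex of the two partners; C5-C3 measures 2.46 Å (bond order 0.17), N6-C1 measures 2.23 Å (0.22).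

Where does the transition state lie? 42% of the stretch of the path in which the bonds change lies before the transition state.

How high does it stand? The calculation gives a barrier that comes to 27.9 kcal/mol above the complex of the two partners, in electronic energy at B3LYP-D3(BJ)/def2-SVP in the gas phase. Beside it stands a barrier that comes to 31.1 kcal/mol above the complex of the two partners, in electronic energy at ωB97M-V/def2-TZVP//B3LYP-D3(BJ)/def2-SVP in the gas phase.

How far along in bond order does the transition state stand? At the transition state the two forming bonds stand, on average, at 39% of their change in bond order; under 40% counts as early and over 60% as late, so it is early; the per cent of the stretch measures something else, the place on the way. The path has a single stage.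

Again I look at C5-C3 and N6-C1. Once 49% of the stretch of the path in which the bonds change lies behind, the electronic energy at B3LYP-D3(BJ)/def2-SVP in the gas phase has come to 27.2 kcal/mol above the complex of the two partners; C5-C3 measures 2.22 Å (bond order 0.41), N6-C1 measures 2.01 Å (0.51). The path goes on beyond the point at 49% of that stretch: the energy there is still 36.5 kcal/mol above the minimum at the product end of the path. For the whole step I get a reaction energy of -9.3 kcal/mol between the minima at the two ends of the path, in electronic energy at B3LYP-D3(BJ)/def2-SVP in the gas phase. With the geometries unchanged, a better level, ωB97M-V/def2-TZVP, gives this step a reaction energy of -17.7 kcal/mol.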